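`CC(=O)[N-:1]/[N+:4](C)=[N:6]/C.CC(=O)O[CH:7]=[CH2:9]`

Student: Which bonds have to be made and broken when these two molecules join?

Tutor: Let us start from the bonds to be made, N6-C9 and N1-C7, in the reaction as drawn: `CC(=O)[N-:1]/[N+:4](C)=[N:6]/C.CC(=O)O[CH:7]=[CH2:9]>>CC(=O)O[C@H:7]1[N:1](C(C)=O)[N:4](C)[N:6](C)[CH2:9]1`. No bond is drawn as breaking outright. N6-N4 drops to a single bond, and C9-C7 drops to a single bond.

Now read the structures atom by atom. In `CC(=O)[N-:1]/[N+:4](C)=[N:6]/C` the nitrogen chain runs N1, N4, N6. N1 carries the acetyl group and the negative formal charge, N4 carries a methyl group and the positive formal charge, and N6 carries the other methyl group and is joined to N4 by the double bond. In `CC(=O)O[CH:7]=[CH2:9]` the two alkene carbons are C7 and C9: C7 bears the acetoxy group through its oxygen, and C9 is the methylene end. Each end of the nitrogen chain then meets one alkene carbon, N6 at C9 and N1 at C7. The drawn product, `CC(=O)O[C@@H:7]1[CH2:9][N:6](C)[N:4](C)[N:1]1C(C)=O`, holds a five-membered ring of C7, N1, N4, N6 and C9, with the acetyl group on N1, methyl groups on N4 and N6, and the acetoxy group on C7. N1 and N4 carry no formal charge there.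

As drawn, from left to right, this step is a 1,3-dipolar cycloaddition of an azimine to an alkene.

The transition state on this path is exo, with the reacting atoms in a ring of five atoms.

For the energies along the way, unless something else is named, an energy here is an electronic energy at B3LYP-D3(BJ)/def2-SVP in the gas phase, and a barrier is counted from the complex of the two partners. For the bonds, bond orders are Wiberg bond orders in the IAO basis and charges are IAO charges.

Keep your eye on N6 with C9 and on N1 with C7: at 1% of the stretch of the path in which the bonds change the electronic energy at B3LYP-D3(BJ)/def2-SVP in the gas phase is 9.2 kcal/mol above the complex of the two partners, with N6-C9 at 2.67 Å (bond order 0.05), N1-C7 at 2.67 Å (0.05).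

Where does the transition state lie?

The transition state lies at 51% of the stretch of the path in which the bonds change. Judged by how far the bond changes have come, the transition state is early.

How high does it stand?

The calculation gives a barrier of 18.4 kcal/mol in electronic energy above the complex of the two partners at B3LYP-D3(BJ)/def2-SVP in the gas phase. Beside it stands a barrier of 22.0 kcal/mol in electronic energy above the complex of the two partners at ωB97M-V/def2-TZVP//B3LYP-D3(BJ)/def2-SVP in the gas phase. The path runs in one stage.

Look again at the pairs N6 with C9 and N1 with C7: at 75% of the stretch of the path in which the bonds change the electronic energy at B3LYP-D3(BJ)/def2-SVP in the gas phase is 5.9 kcal/mol above the complex of the two partners, with N6-C9 at 1.66 Å (bond order 0.85), N1-C7 at 1.94 Å (0.63). The point at 75% of that stretch is not the path's end: its energy stands 33.6 kcal/mol above the minimum at the product end of the path. The step has a reaction energy in electronic energy between the minima at the two ends of the path at B3LYP-D3(BJ)/def2-SVP in the gas phase that comes to -27.7 kcal/mol.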